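In `CC[S:2]([CH2:5][CH3:3])=[N:7]S(=O)(=O)C(F)(F)F>>[CH2:3]=[CH2:5].CC[S:2][NH:7]S(=O)(=O)C(F)(F)F`, which of the bonds H3-N7, H3-C3 and C5-S2 have to be made, and which have to be broken? As drawn, from left to right, this step is a syn elimination of a sulfilimine over five centres, the nitrogen taking the beta hydrogen, giving an alkene and a sulfenamide. H3-N7 forms, and it is the one new bond to hydrogen on the product side. H3-C3 and C5-S2 break: H3 passes from carbon to nitrogen, and a two-carbon unit parts from sulfur. The reactant `CC[S:2]([CH2:5][CH3:3])=[N:7]S(=O)(=O)C(F)(F)F` is one molecule with no formal charges drawn. Its sulfur S2 carries two ethyl groups and a double bond to N7, and N7 carries a trifluoromethanesulfonyl group. In the ethyl group that reacts, the methylene carbon C5 is bonded to S2, and the methyl carbon C3, the beta position, carries H3. The chain from S2 through C5, C3 and H3 to N7 closes back on S2 through the sulfur-nitrogen bond. Two molecules stand on the product side. One is ethene, `[CH2:3]=[CH2:5]`, made up of C3 and C5 with their hydrogens, H3 excepted. C3-C5 rises to a double bond, and each of the two carbons is a methylene end. The other is the sulfenamide `CC[S:2][NH:7]S(=O)(=O)C(F)(F)F`, in which S2 has lost C5 and N7 bears the former H3 beside the trifluoromethanesulfonyl group. The sulfur-nitrogen bond, drawn double in the reactant, is drawn single in this molecule. Both reaction energies are taken between the separate, relaxed molecules of the two sides, the reactant side's energy being taken off the product side's; the class is one in which one molecule becomes two; everything here is at B3LYP-D3(BJ)/def2-SVP in the gas phase, the geometries and harmonic frequencies too. For this step the calculation gives a reaction energy of 5.4 kcal/mol in electronic energy and of 2.5 kcal/mol with zero-point energy: its correction is -2.9 kcal/mol. Every vibration keeps some energy even at absolute zero, its zero-point energy, and the correction is the change of that energy; one molecule ends as two, so some vibrations have turned into free motion, and the product side holds less zero-point energy. Over all 8,900 computed steps in which one molecule becomes two, whatever their class, none larger than 27 non-hydrogen atoms, the median of the corrections is -3.7 kcal/mol and four in five fall between -5.0 kcal/mol and -2.4 kcal/mol; for any such step of a class not counted here the rule by the count of molecules says: take 3.7 kcal/mol off its electronic reaction energy; margin 1.3 kcal/mol. For the 95 steps counted in this class alone the correction has a median of -2.6 kcal/mol and spans -3.0 kcal/mol to -2.3 kcal/mol in four cases of five; this step lies inside that range. The reaction energy with zero-point energy of a further step of this class is estimated as its electronic reaction energy less 2.6 kcal/mol, the margin being 0.4 kcal/mol (how far that range reaches from its median: at least four in five of the counted steps stay within that margin); the two margins come from how far the corrections scatter; the error of the level itself is in neither. Here the rule by the count of molecules yields 1.7 kcal/mol and the calculation 2.5 kcal/mol: a gap of 0.8 kcal/mol, inside that rule's margin of 1.3 kcal/mol. With the class's median instead, 5.4 kcal/mol less 2.6 kcal/mol makes 2.8 kcal/mol, 0.3 kcal/mol away from the computed 2.5 kcal/mol, inside the class's margin of 0.4 kcal/mol; on this step the class's rule is the closer of the two.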